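I start at the reactant end: two separate molecules, nothing joined yet. The step as drawn is `C[C:9](=[O:7])[CH:2]=[C:3]=[O:1].CCOC(=O)[C:8]#[CH:10]>>CCOC(=O)[c:8]1[c:3](=[O:1])[cH:2][c:9](C)[o:7][cH:10]1`. As drawn, from left to right, this step is a [4+2] cycloaddition of an alpha-oxoketene with an alkyne to a 4H-pyran-4-one.

I read the left side. In the alpha-oxoketene, C9 carries a methyl group and a double bond to O7. C9 is also joined to C2. C2 has a double bond to C3, and C3 has a double bond to O1. That gives me a chain of four atoms: O7, C9, C2, C3. The alkyne has a triple bond between C8 and C10. C8 carries the ester group, and C10 carries a hydrogen.

Now the right side. The product holds a six-membered ring with one oxygen in it. I walk around that ring by its labels: O7, C9, C2, C3, C8, C10, and back to O7. O1 stays double-bonded to C3, outside the ring. The ester group stays on C8, the methyl group on C9.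

So I can name the bond changes. Two bonds form: O7-C10 and C3-C8. O7-C9 drops to a single bond. C2-C3 drops to a single bond. C9-C2 rises to a double bond. C10-C8 is triple on the left and double on the right. Both ends of my chain end up on the alkyne carbons: O7 on C10, C3 on C8.

I need two conventions now. By bond order is meant the Wiberg bond order in the IAO basis. Energies are given in electronic energy at B3LYP-D3(BJ)/def2-SVP in the gas phase, unless something else is named, and a barrier is counted from the complex of the two partners.

I walk the path next. The atom pairs to watch are O7 with C10 and C3 with C8. 2% into the stretch of the path in which the bonds change, the electronic energy at B3LYP-D3(BJ)/def2-SVP in the gas phase stands at 13.8 kcal/mol above the complex of the two partners; O7-C10 is 2.31 Å long (bond order 0.08), C3-C8 is 2.66 Å long (0.05).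

Where does the transition state lie? The transition state comes at 32% of the stretch of the path in which the bonds change.

How high is it? The calculation gives a barrier of 19.5 kcal/mol in electronic energy above the complex of the two partners at B3LYP-D3(BJ)/def2-SVP in the gas phase. Beside it stands a barrier of 24.9 kcal/mol in electronic energy above the complex of the two partners at ωB97M-V/def2-TZVP//B3LYP-D3(BJ)/def2-SVP in the gas phase.

How far have the bond changes come at that point? Judged by how far the bond changes have come at the transition state, 21% on average (under 40% early, over 60% late), the transition state is early; the per cent of the stretch says where it lies on the way, which is another measure. The path has a single stage.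

I look again at O7 and C10, then at C3 and C8. 48% into the stretch of the path in which the bonds change, the electronic energy at B3LYP-D3(BJ)/def2-SVP in the gas phase stands at 15.1 kcal/mol above the complex of the two partners; O7-C10 is 1.92 Å long (bond order 0.47), C3-C8 is 2.08 Å long (0.43). At 48% of that stretch the path is not yet at its end: the energy there lies 74.7 kcal/mol above the minimum at the product end of the path. The step comes out with a -59.6 kcal/mol reaction energy in electronic energy between the minima at the two ends of the path at B3LYP-D3(BJ)/def2-SVP in the gas phase.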